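`FC(F)(F)[C:3]#[CH:4].C[B:7](C)[Cl:5]`

C3-B7 must form, C4-Cl5 must form and B7-Cl5 must break, in this reaction: `FC(F)(F)[C:3]#[CH:4].C[B:7](C)[Cl:5]>>C[B:7](C)/[C:3](C(F)(F)F)=[CH:4]\[Cl:5]`.

The step drawn here, read from left to right, is a haloboration of an alkyne, boron and the halogen adding to one side over four centres.

What are the two molecules? The alkyne `[CH:4]#[C:3]C(F)(F)F` is trifluoropropyne, a terminal alkyne with a triple bond between C3 and C4. The second molecule, `CB(C)Cl`, is chlorodimethylborane, a neutral borane with one halogen on boron.

What sits at the reacting atoms? C3 is the internal alkyne carbon and carries the trifluoromethyl group. C4 is the terminal alkyne carbon and carries one hydrogen. B7 has three neighbours as drawn: two methyl carbons and Cl5.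

Which bonds change, and between which atoms? C3-B7 forms at the internal carbon. C4-Cl5 forms at the terminal carbon. B7-Cl5 breaks, so the chlorine ends on carbon and the boron on the other alkyne carbon. C3-C4, triple in the alkyne, drops to a double bond.

What is new in the product? In `C[B:7](C)/[C:3](=[CH:4]\[Cl:5])C(F)(F)F` the new double bond carries a dimethylboryl group at one end and a chlorine at the other, and the drawing sets B7 and Cl5 on the same side of it.

Measured from the separated molecules, the two barriers share one level, B3LYP-D3(BJ)/def2-SVP, which also gave geometries and harmonic frequencies; each gas counts as ideal, 1 atm, 298.15 K; in this class two molecules meet at the saddle point.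

To the electronic barrier are added the changes in zero-point energy and thermal enthalpy and the entropy term, which is minus the temperature times the change in entropy.

A correction of +13.1 kcal/mol leads from this step's barrier of 15.9 kcal/mol in electronic energy to 29.0 kcal/mol in free energy.

+12.6 kcal/mol is the entropy term by itself: where two molecules moved and turned freely, one unit does so at the saddle point, and the rest has become vibration.

+12.3 kcal/mol is the median correction over 59 of the class's steps, and +10.4 kcal/mol to +13.9 kcal/mol holds four in five of them; the step told here lies inside that range.

With only the electronic barrier of a further step in hand: add 12.3 kcal/mol, keep 1.9 kcal/mol as margin; at least four of five counted steps lay inside.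

Checked on this step itself: 28.2 kcal/mol from the rule, 29.0 kcal/mol from the calculation, a distance of 0.8 kcal/mol, inside the margin.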